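In `C[C:2]#[CH:8].CC[S:4][OH:7]>>CC[S@:4]([C:2](C)=[CH2:8])=[O:7]`, two bonds have to form, C8-H7 and C2-S4, and one has to break, O7-H7. As drawn, from left to right, this step is a syn addition of a sulfenic acid to an alkyne over five centres, giving the vinyl sulfoxide. Partner A is `[CH:8]#[C:2]C`, which bears C2 and C8, and partner B is `CC[S:4][OH:7]`, which bears S4, H7 and O7. On partner A, C2 carries the methyl group, and C8 is the terminal carbon of the triple bond, with one hydrogen of its own. On partner B, S4 carries the ethyl group and is bonded to O7, which in turn carries H7. In the product, C2 is bonded to S4 and keeps its methyl group, while C8 bears the former H7 beside its original hydrogen. O7 has lost H7 and stays on S4. C8-C2 is drawn as a triple bond on the left and as a double bond on the right, and S4-O7 goes from a single to a double bond. H7 thus passes from one partner to the other, while S4 links the two partners through a new bond to C2. For the progress of each bond, by bond order is meant the Wiberg bond order in the IAO basis, by charge the IAO charge, at B3LYP-D3(BJ)/def2-SVP.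

Several questions arise from this drawing. How long are the three reacting bonds at the saddle point, and how far has each one come? Does the transfer of H7 take place as one motion, with O7 releasing it as C8 receives it? Which partner gives electrons? What does it cost to bend the two molecules into shape, and how high is the resulting barrier?

The optimised saddle point has C8-H7 at 1.44 Å and C2-S4 at 2.39 Å and O7-H7 at 1.17 Å at the transition state. The reference points for these bonds are an O7-H7 distance of 0.98 Å at the reactant end of the path, a C8-H7 distance of 1.09 Å at the product end of the path and a C2-S4 distance of 1.83 Å. In terms of bonding, the bond order of C8-H7 at the transition state, 0.37, and that of C2-S4, 0.37, are about the same, and the bond to be broken shows a bond order of 0.51 for O7-H7 at the transition state. Between the two alkyne carbons, the calculation finds a bond order of 2.35 for C8-C2. The three forming and breaking bonds have made 41% of their change in bond order on average, and the saddle point is central. For the hydrogen in transit, at the transition state, O7-H7 and C8-H7 are about equally far along. Along the path O7-H7 and C8-H7 change together, and the path runs in one stage.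

The direction of electron flow comes next. Partner B has given up 0.14 e of charge at the transition state, and partner A has taken up 0.14 e of charge at the transition state. On the sulfur side, S4 shows a charge of 0.30 e on S4 at the reactant end of the path and a charge of 0.58 e on S4 at the transition state. On the alkyne side, C8 shows a charge of -0.26 e on C8 at the reactant end of the path and a charge of -0.36 e on C8 at the transition state.

The energies remain. The level is ωB97X-D/def2-TZVP//B3LYP-D3(BJ)/def2-SVP in the gas phase, the energies are given in free energy (harmonic, 1 atm) and a barrier is counted from the separated molecules, unless something else is named. For the price of shaping the two molecules, the electronic distortion energy of partner A at B3LYP-D3(BJ)/def2-SVP in the gas phase, 19.2 kcal/mol, and that of partner B, 19.7 kcal/mol, are about the same. Set against this cost is an electronic interaction energy of -30.8 kcal/mol between the two distorted partners at the transition state at B3LYP-D3(BJ)/def2-SVP in the gas phase. How high is the step as a whole? The calculation gives a 23.6 kcal/mol barrier at ωB97X-D/def2-TZVP//B3LYP-D3(BJ)/def2-SVP in the gas phase, in free energy (harmonic, 1 atm), above the separated molecules. Where does the step end? The passage from the two partners to `C=C(C)[S@](=O)CC` comes with a -17.3 kcal/mol reaction energy at ωB97X-D/def2-TZVP//B3LYP-D3(BJ)/def2-SVP in the gas phase, in free energy (harmonic, 1 atm), between the separate, relaxed molecules of the two sides.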